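`Cl[C:4]#[N+:2][O-:7].O=C[C:1](Cl)=[CH2:6]`

Notes to self, cycloaddition step. The ring of atoms in which the bonds change runs C4, N2, O7, C1, C6: five reacting atoms at the saddle point, with the aldehyde's carbonyl group s-cis to the reacting C6-C1 double bond. The whole step with labels is `Cl[C:4]#[N+:2][O-:7].O=C[C:1](Cl)=[CH2:6]>>O=C[C@:1]1(Cl)[O:7][N:2]=[C:4](Cl)[CH2:6]1`.

Reading the structures. One molecule is `Cl[C:4]#[N+:2][O-:7]`, a linear chain in which chlorine sits on C4, N2 carries the formal positive charge and O7 the formal negative one. The other is `O=C[C:1](Cl)=[CH2:6]`, in which C1 bears a chlorine and the aldehyde group, and C6 is the methylene end. The product is `O=C[C@:1]1(Cl)[O:7][N:2]=[C:4](Cl)[CH2:6]1`. Two bonds form: C4-C6 forms and O7-C1 forms. C4-N2 drops to a double bond as drawn, and C6-C1 drops to a single bond. C1 ends up as a stereocentre carrying chlorine, the aldehyde group, O7 and C6.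

The saddle point and the minima on both sides were optimised at B3LYP-D3(BJ)/def2-SVP in the gas phase. Every other level is a single point on those same structures.

Open questions for later. How high is the barrier at the geometry's own level? What do the other two levels give for it? What is the reaction energy at each of them? By how much, and which way, does each level shift the barrier?

Convention before any energy: unless something else is named, an energy here is an electronic energy at B3LYP-D3(BJ)/def2-SVP in the gas phase, and a barrier is counted from the separated molecules.

Barriers. On the set of structures just described, with the saddle point and the minima on both sides kept as optimised at B3LYP-D3(BJ)/def2-SVP, the barrier in electronic energy above the separated molecules in the gas phase comes to 1.0 kcal/mol at B3LYP-D3(BJ)/def2-SVP, 1.6 kcal/mol at PBE0-D3(BJ)/def2-SVP and 8.4 kcal/mol at ωB97X-D/def2-TZVP.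

Reaction energies, same order of levels. At the geometry's own level the ring closure has a reaction energy in electronic energy between the separate, relaxed molecules of the two sides at B3LYP-D3(BJ)/def2-SVP in the gas phase that comes to -52.6 kcal/mol. The second level yields a reaction energy in electronic energy between the separate, relaxed molecules of the two sides at PBE0-D3(BJ)/def2-SVP//B3LYP-D3(BJ)/def2-SVP in the gas phase that comes to -58.8 kcal/mol. The third level yields a reaction energy in electronic energy between the separate, relaxed molecules of the two sides at ωB97X-D/def2-TZVP//B3LYP-D3(BJ)/def2-SVP in the gas phase that comes to -54.7 kcal/mol.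

Now the shifts against the geometry's own level, one level at a time. For the second level, in electronic energy in the gas phase, the change from B3LYP-D3(BJ)/def2-SVP to PBE0-D3(BJ)/def2-SVP//B3LYP-D3(BJ)/def2-SVP moves the barrier, counted from the separated molecules, by 0.6 kcal/mol, which counts as about the same. For the third level, in electronic energy in the gas phase, the change from B3LYP-D3(BJ)/def2-SVP to ωB97X-D/def2-TZVP//B3LYP-D3(BJ)/def2-SVP raises the barrier, counted from the separated molecules, by 7.4 kcal/mol.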